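Which bonds change in `CS[CH:6]=[C:1]=O.CCO[CH:7]=[CH2:4]>>CCO[C@@H:7]1[C:1](=O)[C@@H:6](SC)[CH2:4]1`, and what is the barrier of this step in two kinds of calculation?

The bonds to be made are C6-C4 and C1-C7, while C6-C1 drops to a single bond and C7-C4 drops to a single bond.

The step drawn here, read from left to right, is a [2+2] cycloaddition of a ketene with an alkene to a cyclobutanone.

In the ketene, C6 is doubly bonded to C1, and C1 is doubly bonded to an oxygen atom. C1 bears nothing else, while C6 bears one hydrogen and a methylthio group, attached through sulfur. The alkene is an ethyl ether: C7 bears the ethoxy group through its oxygen, along with one hydrogen, and C4 is the methylene end, with two hydrogens. The new bonds join C6 of the ketene to the methylene end C4, and the central ketene carbon C1 to the ethoxy-bearing C7. What is new in the product is a four-membered carbon ring of C1, C6, C4 and C7. In that ring, C1 is a ketone carbon, C6 bears the methylthio group, C7 bears the ethoxy group and C4 is the ring's methylene. C6 and C7 are now stereocentres, as drawn.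

Electronic energies in the gas phase, barriers from the separated molecules; both levels on geometries from B3LYP-D3(BJ)/def2-SVP.

At B3LYP/def2-SVP this step's barrier is 25.1 kcal/mol, at B3LYP-D3(BJ)/def2-SVP 17.6 kcal/mol: a move by -7.5 kcal/mol.

In its class the 80 steps computed alike have a median move of -6.1 kcal/mol; eight of ten are found in the span from -7.0 kcal/mol to -5.1 kcal/mol: this step lies under the lower end of that span.

For a next step of this class computed alike, add the class's median to its barrier at B3LYP/def2-SVP and allow 1.0 kcal/mol either way for the barrier at B3LYP-D3(BJ)/def2-SVP: in eight of ten cases or more a counted step stayed within the allowance.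

The bare distance between this step's two barriers is 7.5 kcal/mol; adding the median gives 19.0 kcal/mol and leaves 1.4 kcal/mol: outside the allowance.

The 80 steps counted include this step.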